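Student: How high is the barrier of this rearrangement, and how does the number depend on the level at which it is evaluated?

Tutor: Let us begin with what the drawing shows. The reactant is `C=C([C:9](O)=[O:7])[C:6](C)([CH:3]=C)[NH2:5]`. C6 is a carbon with four different neighbours: a methyl group, the amino nitrogen N5, the vinyl carbon C3, and the alkene carbon that also bears the carboxylic acid group. C9 is the acid carbon, with a hydroxyl group and the doubly bonded oxygen O7. H5 is one of the hydrogens on N5.

Now look at the product, `[H]/[N:5]=[C:6](\C)C(=C)[C:9](O)([OH:7])[CH:3]=C`. The vinyl group has left C6 and sits on C9. That means C6-C3 breaks and C9-C3 forms. H5 has changed its place as well: N5-H5 breaks and O7-H5 forms. In the drawing C6-N5 rises to a double bond, while C9-O7 drops to a single bond. So an amine and an acid have turned into an imine and a carbon that carries two hydroxyl groups. At the saddle point the reacting atoms form a ring of six atoms.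

Two bonds break and two bonds form in the same step. What does that cost? And what does the answer look like when other levels are put on the same structures? Before any energy, one convention: unless something else is named, an energy here is an electronic energy at B3LYP-D3(BJ)/def2-SVP in the gas phase, and a barrier is counted from the minimum at the reactant end of the path.

The saddle point and the minima on both sides were optimised at that level, and for the climb it yields a 62.3 kcal/mol barrier in electronic energy above the minimum at the reactant end of the path at B3LYP-D3(BJ)/def2-SVP in the gas phase. Between the two ends the calculation finds a reaction energy in electronic energy between the minima at the two ends of the path at B3LYP-D3(BJ)/def2-SVP in the gas phase that comes to 16.1 kcal/mol.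

Now the other levels, one after another, on these same structures. The nearest in name has a 63.1 kcal/mol barrier in electronic energy above the minimum at the reactant end of the path at B3LYP/def2-SVP//B3LYP-D3(BJ)/def2-SVP in the gas phase. Between these two names, at B3LYP-D3(BJ)/def2-SVP, in electronic energy, the D3(BJ) dispersion term moves the barrier, counted from the minimum at the reactant end of the path, by 0.8 kcal/mol, which counts as about the same.

Next come the two levels with the other basis set. One of them yields a 70.1 kcal/mol barrier in electronic energy above the minimum at the reactant end of the path at M06-2X/def2-TZVP//B3LYP-D3(BJ)/def2-SVP in the gas phase. Set against the starting level, going from B3LYP-D3(BJ)/def2-SVP to M06-2X/def2-TZVP//B3LYP-D3(BJ)/def2-SVP, in electronic energy in the gas phase, raises the barrier, counted from the minimum at the reactant end of the path, by 7.8 kcal/mol. For the energy between the ends it has a reaction energy in electronic energy between the minima at the two ends of the path at M06-2X/def2-TZVP//B3LYP-D3(BJ)/def2-SVP in the gas phase that comes to 15.8 kcal/mol.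

The remaining level puts down a 70.4 kcal/mol barrier in electronic energy above the minimum at the reactant end of the path at ωB97M-V/def2-TZVP//B3LYP-D3(BJ)/def2-SVP in the gas phase, along with a reaction energy in electronic energy between the minima at the two ends of the path at ωB97M-V/def2-TZVP//B3LYP-D3(BJ)/def2-SVP in the gas phase that comes to 16.6 kcal/mol. Here going from B3LYP-D3(BJ)/def2-SVP to ωB97M-V/def2-TZVP//B3LYP-D3(BJ)/def2-SVP, in electronic energy in the gas phase, raises the barrier, counted from the minimum at the reactant end of the path, by 8.1 kcal/mol.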